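The forecaster judged from `CC[N:8]=[N+:2]=[N-:9].c1ccc(C[C:4]#[CH:6])nc1>>CC[n:8]1[n:2][n:9][c:4](Cc2ccccn2)[cH:6]1` that N8 should be the more nucleophilic end of the azide. The step drawn here, read from left to right, is a 1,3-dipolar cycloaddition of an azide to an alkyne. Partner A is `CC[N:8]=[N+:2]=[N-:9]`, which bears N2, N8 and N9, and partner B is `[CH:6]#[C:4]Cc1ccccn1`, which bears C4 and C6. Partner A is a chain of three nitrogens, N8, N2 and N9, with the ethyl group on N8. Partner B ends in a triple bond: C6 bears a hydrogen, and C4 bears the methylene link to the pyridine ring. Two bonds form, N8-C6 and N9-C4. The product holds a five-membered ring with three nitrogens and two carbons.

The forecaster expected the arm on C4 to withdraw electrons mildly and to leave C6 the more electrophilic end of the alkyne. That pairing should make N8-C6 the shorter of the two new bonds at the transition state. The forecaster reasoned that N9-C4 should lag because N9 would be the less nucleophilic nitrogen and C4 would carry the substituent. On the energy, the forecaster reasoned that neither partner would be strongly polarized and that a large frontier-orbital gap would stand behind the barrier. The forecaster also reasoned that forming the triazole would release a great deal of energy and that the new bonds would still be long at the transition state. It concluded that the transition state would be early.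

Now the calculation. The setting, unless another is named: electronic energy, M06-2X/def2-TZVP//B3LYP-D3(BJ)/def2-SVP, the gas phase, with a barrier measured from the complex of the two partners. The path has a single stage, and its transition state has a single imaginary frequency of 418i cm-1. The optimised structure at that point has N8-C6 measuring 2.16 Å at the transition state. The forecast of 2.25 Å for N8-C6 came out 0.09 Å too long, which counts as a hit. The other new bond shows N9-C4 measuring 2.21 Å. The forecast of 2.32 Å for N9-C4 came out 0.11 Å too long, which counts as a hit. N8-C6 at the transition state, 2.16 Å, is shorter than N9-C4, 2.21 Å. The two lengths at the other extreme are N8-C6 measuring 1.36 Å at the product end of the path and N9-C4 measuring 1.37 Å. The motion across the saddle point divides between the two bonds: N8-C6 makes up 44% of the stretching of the two forming bonds in the imaginary mode, and N9-C4 makes up 56% of the stretching of the two forming bonds in the imaginary mode.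

The next question is how high the climb stands, and it can be divided between the cost of changing shape and the attraction of the partners. The 18.5 kcal/mol of electronic energy to distort partner A, the 8.0 kcal/mol of electronic energy to distort partner B and the electronic interaction energy of -11.9 kcal/mol between them add up to the barrier of 14.6 kcal/mol in electronic energy above the separated molecules at B3LYP-D3(BJ)/def2-SVP in the gas phase. The electronic distortion energy of partner A at B3LYP-D3(BJ)/def2-SVP in the gas phase, 18.5 kcal/mol, is larger than that of partner B, 8.0 kcal/mol. The step as a whole comes to a -69.5 kcal/mol reaction energy at M06-2X/def2-TZVP//B3LYP-D3(BJ)/def2-SVP in the gas phase, in electronic energy, between the minima at the two ends of the path. The central energy of the step is a barrier of 25.2 kcal/mol at M06-2X/def2-TZVP//B3LYP-D3(BJ)/def2-SVP in the gas phase, in electronic energy, above the complex of the two partners. The blind forecast of 27.0 kcal/mol for the barrier in electronic energy above the complex of the two partners at M06-2X/def2-TZVP//B3LYP-D3(BJ)/def2-SVP in the gas phase came out 1.8 kcal/mol too high, which counts as a hit.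

How far have the bonds come at the transition state? The charges are IAO charges and the bond orders are of Wiberg's kind, in the IAO basis, at B3LYP-D3(BJ)/def2-SVP. The forming bonds show an N8-C6 bond order of 0.29 at the transition state and an N9-C4 bond order of 0.28. The two bonds of the starting partners stand at an N2-N9 bond order of 2.12 and a C6-C4 bond order of 2.54. Along the path N8-C6 and N9-C4 change together, with a synchronicity of 0.96 at the transition state. On average the two forming bonds stand at 22% of their change in bond order at the transition state. The blind forecast that the transition state would be early holds: the transition state is early.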